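Which bonds have to be made and which broken in `C[Si](C)(C)O/[CH:6]=[CH:2]/[CH:4]=[CH2:3].FC(F)[CH:5]=[O:9]>>C[Si](C)(C)O[C@@H:6]1[CH:2]=[CH:4][CH2:3][C@H:5](C(F)F)[O:9]1`? Read it with me. Two bonds form: C3-C5 and C6-O9. No bond on the drawing comes apart completely; what you see is a shift of double bonds. C5-O9 drops to a single bond, C2-C6 drops to a single bond, C3-C4 drops to a single bond, and C4-C2 rises to a double bond. As drawn, from left to right, this step is a hetero-Diels-Alder reaction of a diene with a heterodienophile.

Where do the groups end up? The trimethylsilyloxy group stays on C6, and the difluoromethyl group stays on C5. Count round the product and you pass C6, C2, C4, C3, C5 and O9: a six-membered ring, with O9 joined to both C5 and C6 and the new double bond between C2 and C4.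

Now the saddle point. There the reacting atoms form a ring of six atoms, and the transition state is endo, with the difluoromethyl group as the reference group. The saddle point and the minima on both sides were optimised at B3LYP-D3(BJ)/def2-SVP. Every other level in this lecture is a single point on those geometries. What should you ask? How high is the barrier at each level? How far apart do the levels put it? And where does the product lie at each of them?

Keep one convention in mind: unless something else is named, barriers are counted from the separated molecules and given in electronic energy, in the gas phase, at B3LYP-D3(BJ)/def2-SVP. Start with the level of the optimisation, where the calculation gives a 3.9 kcal/mol barrier in electronic energy above the separated molecules at B3LYP-D3(BJ)/def2-SVP in the gas phase. The next level in line yields an 8.7 kcal/mol barrier in electronic energy above the separated molecules at M06-2X/6-311+G(d,p)//B3LYP-D3(BJ)/def2-SVP in the gas phase. The remaining level returns a 10.8 kcal/mol barrier in electronic energy above the separated molecules at ωB97M-V/def2-TZVP//B3LYP-D3(BJ)/def2-SVP in the gas phase.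

Now turn to the far end of the path, the product against the two starting molecules. The first answer is a -39.2 kcal/mol reaction energy in electronic energy between the separate, relaxed molecules of the two sides at B3LYP-D3(BJ)/def2-SVP in the gas phase. Next in line comes a -40.6 kcal/mol reaction energy in electronic energy between the separate, relaxed molecules of the two sides at M06-2X/6-311+G(d,p)//B3LYP-D3(BJ)/def2-SVP in the gas phase. Third comes a -38.7 kcal/mol reaction energy in electronic energy between the separate, relaxed molecules of the two sides at ωB97M-V/def2-TZVP//B3LYP-D3(BJ)/def2-SVP in the gas phase.

Back to the barrier, then: how far does each single point stand from the level of the optimisation? Take them in the same order. Going from B3LYP-D3(BJ)/def2-SVP to M06-2X/6-311+G(d,p)//B3LYP-D3(BJ)/def2-SVP, in electronic energy in the gas phase, raises the barrier, counted from the separated molecules, by 4.8 kcal/mol. And for the remaining level, going from B3LYP-D3(BJ)/def2-SVP to ωB97M-V/def2-TZVP//B3LYP-D3(BJ)/def2-SVP, in electronic energy in the gas phase, raises the barrier, counted from the separated molecules, by 6.9 kcal/mol.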